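What did the forecaster think first on seeing these structures? Take them in as it did: `CC[C:8](C)=[N+:9]=[N-:5].C[C:2]#[C:1]c1ccco1>>CC[C@@:8]1(C)[N:9]=[N:5][C:1](c2ccco2)=[C:2]1C`. As drawn, from left to right, this step is a 1,3-dipolar cycloaddition of a diazo compound to an alkyne. Partner A is `CC[C:8](C)=[N+:9]=[N-:5]`, which bears N5, C8 and N9, and partner B is `C[C:2]#[C:1]c1ccco1`, which bears C1 and C2.

Read the drawing with me. C8 carries an ethyl and a methyl group, N9 stands between C8 and N5, C1 carries the furyl ring and C2 carries a methyl group. Two bonds form, C8-C2 and N5-C1. The product holds a ring of five atoms: C8, N9, N5, C1 and C2. C8-N9 drops to a single bond, and C2-C1 goes from a triple bond to a double bond.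

The forecaster thought first of the ethyl and methyl groups on C8 and judged that they should make that carbon more nucleophilic. It reasoned that the filled orbital on C8 would push into the empty orbital of the alkyne. The forecaster reasoned that the furyl ring on C1 could take up charge while C8 attached to C2. It expected C8-C2 to be the shorter of the two forming distances at the saddle point.

How high would the barrier be? The forecaster judged that the alkyne was not strongly electron-poor and that the frontier orbital gap would be moderate. It concluded that the two groups on C8 and the methyl group on C2 would add to the barrier.

And where on the path should the saddle point lie? The forecaster reasoned that both forming bonds would still be well beyond their final lengths and that the alkyne would be partly bent. It expected a strongly exothermic change overall and pictured the transition state in the middle of the path.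

Now you turn to the calculation. Here the level is ωB97M-V/def2-TZVP//B3LYP-D3(BJ)/def2-SVP in the gas phase, energies are told in electronic energy and a barrier is measured from the complex of the two partners, save where something else is named. Take the frontier orbitals of the two molecules to begin with. The gap from the HOMO of partner A to the LUMO of partner B at B3LYP-D3(BJ)/def2-SVP, 4.7 eV, and the gap from the HOMO of partner B to the LUMO of partner A at B3LYP-D3(BJ)/def2-SVP, 4.8 eV, are about the same.

What happens to the energy on the way up? Along the path the bonds change in one stage. The crest of the path is a true saddle point, with a single imaginary frequency of 390i cm-1. Where does the energy go there? The 13.8 kcal/mol of electronic energy to distort partner A, the 12.3 kcal/mol of electronic energy to distort partner B and the electronic interaction energy of -15.6 kcal/mol between them add up to the barrier of 10.5 kcal/mol in electronic energy above the separated molecules at B3LYP-D3(BJ)/def2-SVP in the gas phase. Which partner bends at the lower cost? The electronic distortion energy of partner B at B3LYP-D3(BJ)/def2-SVP in the gas phase, 12.3 kcal/mol, is smaller than that of partner A, 13.8 kcal/mol.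

So how high is the step as a whole? The calculation arrives at a 17.3 kcal/mol barrier at ωB97M-V/def2-TZVP//B3LYP-D3(BJ)/def2-SVP in the gas phase, in electronic energy, above the complex of the two partners. The blind forecast of 20.0 kcal/mol for the barrier in electronic energy above the complex of the two partners at ωB97M-V/def2-TZVP//B3LYP-D3(BJ)/def2-SVP in the gas phase turned out 2.7 kcal/mol too high. Beyond the crest comes a reaction energy of -55.6 kcal/mol at ωB97M-V/def2-TZVP//B3LYP-D3(BJ)/def2-SVP in the gas phase, in electronic energy, between the minima at the two ends of the path.

What do the two forming bonds measure at the crest? The optimised structure has C8-C2 measuring 2.29 Å at the transition state. The forecast of 2.25 Å for C8-C2 turned out 0.04 Å too short, which counts as a hit. The second new bond appears with N5-C1 measuring 2.36 Å. The forecast of 2.50 Å for N5-C1 turned out 0.14 Å too long, which counts as a hit. In the finished ring you find C8-C2 measuring 1.51 Å at the product end of the path and N5-C1 measuring 1.44 Å.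

One word on terms before you go on: by bond order is meant the Wiberg bond order in the IAO basis, by charge the IAO charge, at B3LYP-D3(BJ)/def2-SVP. How far have the bonds come, then? The two new bonds show a bond order of 0.28 for C8-C2 at the transition state and a bond order of 0.22 for N5-C1. Among the bonds already present you find a bond order of 1.28 for C8-N9 and a bond order of 2.41 for C2-C1. C8-C2 has covered 28% of the way to its product bond order, and N5-C1 has covered 20% of the way to its product bond order. On average the two forming bonds stand at 24% of their change in bond order. The blind forecast that the transition state would be central does not hold: the saddle point is early.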